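A: The bonds at stake in `CO[C:8](=O)[C@@:1]1(C)[CH:2]=[CH:5][C:9]([N+](=O)[O-])=[CH:4]1>>CO[C:8](=O)[C@@H:2]1[C:1](C)=[CH:4][C:9]([N+](=O)[O-])=[CH:5]1` are C8-C2, which forms, and C8-C1, which breaks.

B: Read me the left side. What is C8, and what holds it there?

A: C8 is the carbonyl carbon of the ester group. It stands on C1, a ring carbon that also bears the methyl group. The ring runs C1, C2, C5, C9, C4 and back to C1, and C9 carries the nitro group.

B: How large is that ring?

A: The ring is five-membered, on the left and on the right.

B: And on the right side, what has moved?

A: The ester group stands on C2, a neighbour of C1 in the ring. C1 keeps the methyl group and C9 keeps the nitro group.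

B: That leaves the double bonds of the ring to redraw.

A: C2-C5 drops to a single bond and C9-C4 drops to a single bond, while C1-C4 rises to a double bond and C5-C9 rises to a double bond.

A: The step drawn here, read from left to right, is a [1,5]-sigmatropic shift of an acyl group around a cyclopentadiene ring.

B: Then the open questions. How high is the saddle point between these two structures? From which starting point is that height counted? Does the height change with the level of theory? And where does the step end?

A: Begin with the convention: unless something else is named, an energy here is an electronic energy at ωB97M-V/def2-TZVP on geometries from B3LYP-D3(BJ)/def2-SVP in the gas phase, and a barrier is counted from the reactant at its lowest located minimum. For the passage of C8 from C1 to C2 the calculation finds a barrier of 29.5 kcal/mol in electronic energy above the reactant at its lowest located minimum at ωB97M-V/def2-TZVP//B3LYP-D3(BJ)/def2-SVP in the gas phase.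

B: The path has a reactant end as well. What does a count from there come to?

A: That end is a starting point in its own right, and the path shows a barrier of 29.5 kcal/mol in electronic energy above the minimum at the reactant end of the path at ωB97M-V/def2-TZVP//B3LYP-D3(BJ)/def2-SVP in the gas phase.

B: Now the method. What do other levels give on these same structures?

A: On the geometries optimised at B3LYP-D3(BJ)/def2-SVP, the saddle point's and those of the minima on both sides, the barrier in electronic energy above the reactant at its lowest located minimum in the gas phase comes to 27.2 kcal/mol at B3LYP-D3(BJ)/def2-SVP, 26.1 kcal/mol at PBE0-D3(BJ)/def2-TZVP, 29.3 kcal/mol at ωB97X-D/def2-TZVP and 29.5 kcal/mol at ωB97M-V/def2-TZVP.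

B: And against the level that supplied the geometries?

A: Going from B3LYP-D3(BJ)/def2-SVP to ωB97X-D/def2-TZVP//B3LYP-D3(BJ)/def2-SVP, in electronic energy in the gas phase, raises the barrier, counted from the reactant at its lowest located minimum, by 2.1 kcal/mol.

B: Where does the step lead?

A: The path closes with a reaction energy in electronic energy between the minima at the two ends of the path at B3LYP-D3(BJ)/def2-SVP in the gas phase that comes to -3.7 kcal/mol. The step shows a reaction energy in electronic energy between the minima at the two ends of the path at ωB97M-V/def2-TZVP//B3LYP-D3(BJ)/def2-SVP in the gas phase that comes to -2.6 kcal/mol.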